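In the reaction `CCC(=O)/[CH:1]=[CH:7]/[CH:9]=[CH:6]/COC[CH:3]=[CH2:5]>>CCC(=O)[C@@H:1]1[CH2:5][C@H:3]2COC[C@@H:6]2[CH:9]=[CH:7]1`, a propanoyl group sits on C1 and a methylene group on C6, and these two carbons are the ends of a chain of four carbons, C1, C7, C9 and C6, with double bonds between C1 and C7 and between C9 and C6. As drawn, from left to right, this step is an intramolecular Diels-Alder reaction. The reactant is one open-chain molecule, an ether. The methylene group on C6 is bonded to the ether oxygen, and a second methylene group on the other side of that oxygen is bonded to C3. Three atoms link C6 to C3: two carbons and one oxygen. C3 and C5 are the carbons of a vinyl group at the end of the molecule; C3 bears one hydrogen and the link, and C5 bears two hydrogens. C7 and C9 each bear one hydrogen and no other group. The carbonyl carbon of the propanoyl group is bonded directly to C1, which also bears one hydrogen, and an ethyl group stands on the other side of that carbonyl. Two bonds form: C6-C3 forms and C1-C5 forms. C7-C1 drops to a single bond, C6-C9 drops to a single bond and C3-C5 drops to a single bond. C9-C7 rises to a double bond. New in the product is a six-membered carbocycle of C1, C5, C3, C6, C9 and C7, with its one double bond between C7 and C9; it shares the C6-C3 bond with a five-membered ring that holds the ether oxygen. C1 bears the propanoyl group on that carbocycle, and C1, C3 and C6 are stereocentres as drawn. Geometries from B3LYP-D3(BJ)/def2-SVP; on them electronic energies in the gas phase, barriers from the reactant at its lowest located minimum. From M06-2X/def2-TZVP to ωB97M-V/def2-TZVP this step's barrier goes from 27.1 kcal/mol to 27.3 kcal/mol: by +0.2 kcal/mol. That move has a median of +0.2 kcal/mol in its class (329 steps computed alike) and runs from -0.2 kcal/mol to +0.7 kcal/mol in eight of ten: this step lies inside that span. A small median move, +0.2 kcal/mol: on a next step of this class computed alike allow for 0.5 kcal/mol around the barrier at M06-2X/def2-TZVP with the median added: so near the sum came to the barrier at ωB97M-V/def2-TZVP in eight of ten or more of these steps. For this step too the sum came within the allowance: 27.3 kcal/mol, 0.0 kcal/mol from its barrier at ωB97M-V/def2-TZVP.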